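Question: for the step `O=[c:7]1[o:3][c:6](-c2ccc(Oc3ccccc3)o2)[n:8][s:5]1>>O=[C:7]=[O:3].c1ccc(Oc2ccc([C:6]#[N+:8][S-:5])o2)cc1`, how high is the barrier at each of the three levels of theory available, and by how much do the other levels differ from the level at which the geometry was found?

Two bonds have to break, C6-O3 and S5-C7, and none forms as drawn. The five-membered ring of the reactant holds S5, C7, O3, C6 and N8, and C7 also carries an exocyclic oxygen. Once C6-O3 and S5-C7 are broken, C7 leaves with O3 and the exocyclic oxygen as carbon dioxide, and C7-O3 rises to a double bond. The other fragment keeps the chain of C6, N8 and S5. C6 still carries the furan ring with its phenoxy group, C6-N8 is drawn as a triple bond, N8 has a formal positive charge and S5 a formal negative one.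

As drawn, from left to right, this step is a loss of carbon dioxide from a 1,3,4-oxathiazol-2-one to a nitrile sulfide.

The saddle point and the minima on both sides were optimised at B3LYP-D3(BJ)/def2-SVP, and each other level is a single point on those structures. How high is the saddle point at the level of its own geometry? What do the two single points give for the same saddle point? And what lies between the two sides of the step?

For what comes, energies are given in electronic energy at B3LYP-D3(BJ)/def2-SVP in the gas phase, unless something else is named, and a barrier is counted from the reactant at its lowest located minimum. The calculation gives a 32.3 kcal/mol barrier in electronic energy above the reactant at its lowest located minimum at B3LYP-D3(BJ)/def2-SVP in the gas phase. The first single point comes out with a 38.1 kcal/mol barrier in electronic energy above the reactant at its lowest located minimum at PBE0-D3(BJ)/def2-SVP//B3LYP-D3(BJ)/def2-SVP in the gas phase. The second single point yields a 37.8 kcal/mol barrier in electronic energy above the reactant at its lowest located minimum at ωB97M-V/def2-TZVP//B3LYP-D3(BJ)/def2-SVP in the gas phase.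

Now the two sides of the step, with carbon dioxide and `[S-][N+]#Cc1ccc(Oc2ccccc2)o1` apart from each other and set against `O=c1oc(-c2ccc(Oc3ccccc3)o2)ns1`. The optimised structures have a 12.8 kcal/mol reaction energy in electronic energy between the separate, relaxed molecules of the two sides at B3LYP-D3(BJ)/def2-SVP in the gas phase. The first single point comes to a 19.7 kcal/mol reaction energy in electronic energy between the separate, relaxed molecules of the two sides at PBE0-D3(BJ)/def2-SVP//B3LYP-D3(BJ)/def2-SVP in the gas phase. The second arrives at a 19.4 kcal/mol reaction energy in electronic energy between the separate, relaxed molecules of the two sides at ωB97M-V/def2-TZVP//B3LYP-D3(BJ)/def2-SVP in the gas phase.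

There remain the shifts of the barrier against the geometry's own level. Going from B3LYP-D3(BJ)/def2-SVP to PBE0-D3(BJ)/def2-SVP//B3LYP-D3(BJ)/def2-SVP, in electronic energy in the gas phase, raises the barrier, counted from the reactant at its lowest located minimum, by 5.8 kcal/mol. For the second single point, going from B3LYP-D3(BJ)/def2-SVP to ωB97M-V/def2-TZVP//B3LYP-D3(BJ)/def2-SVP, in electronic energy in the gas phase, raises the barrier, counted from the reactant at its lowest located minimum, by 5.5 kcal/mol.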